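`O=C1CC/[N+:7](=[CH:5]\c2ccc(F)cc2)[N-:8]1.C[CH:6]=[O:4]`

Look for two bonds, C5-C6 and N8-O4, in this reaction: `O=C1CC/[N+:7](=[CH:5]\c2ccc(F)cc2)[N-:8]1.C[CH:6]=[O:4]>>C[C@H:6]1[C@H:5](c2ccc(F)cc2)[N:7]2CCC(=O)[N:8]2[O:4]1`. Neither exists on the left, and you find both on the right. What has to be broken? Nothing outright: C5-N7 drops to a single bond, and C6-O4 drops to a single bond as well. Now read the rest of the drawing with me. In the left-hand molecule, N7 carries a formal positive charge and N8 a formal negative charge. These two nitrogens stand in a five-membered ring with a carbonyl carbon and two methylene carbons, and you can trace that ring again on the right. C5 bears the fluorophenyl group and C6 bears the methyl group. On the right you also count a new five-membered ring, running through O4, C6, C5, N7 and N8.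

As drawn, from left to right, this step is a 1,3-dipolar cycloaddition of an azomethine imine to a carbonyl group. This way round is one of two ways in which these two partners could add; calculation alone does not settle which way such partners take in an experiment.

The shape of this transition state is exo. The saddle point and the minima on both sides were optimised at B3LYP-D3(BJ)/def2-SVP, and every other level you meet here is a single point on those geometries. So two questions are open. How high is the barrier at the level of the geometry? And how far does the number differ at the other levels?

Before any number, you need the convention: unless something else is named, barriers are counted from the separated molecules and given in electronic energy, in the gas phase, at B3LYP-D3(BJ)/def2-SVP.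

Begin with the shifts, and keep the geometry's own level as your reference. What does the dispersion term do on its own? At B3LYP-D3(BJ)/def2-SVP, in electronic energy, the D3(BJ) dispersion term lowers the barrier, counted from the separated molecules, by 8.0 kcal/mol. What happens when you keep the dispersion-corrected functional and change the basis set? Going from B3LYP-D3(BJ)/def2-SVP to B3LYP-D3(BJ)/def2-TZVP//B3LYP-D3(BJ)/def2-SVP, in electronic energy in the gas phase, raises the barrier, counted from the separated molecules, by 4.9 kcal/mol. Now swap functional and basis set in one move. Going from B3LYP-D3(BJ)/def2-SVP to M06-2X/6-311+G(d,p)//B3LYP-D3(BJ)/def2-SVP, in electronic energy in the gas phase, raises the barrier, counted from the separated molecules, by 1.7 kcal/mol. And the last of the shifts? Going from B3LYP-D3(BJ)/def2-SVP to ωB97M-V/def2-TZVP//B3LYP-D3(BJ)/def2-SVP, in electronic energy in the gas phase, moves the barrier, counted from the separated molecules, by 0.1 kcal/mol: the two values count as about the same.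

Only now come the barriers themselves, taken in the same order. How high is the saddle point, then? The geometry's own level has a barrier of 20.0 kcal/mol in electronic energy above the separated molecules at B3LYP-D3(BJ)/def2-SVP in the gas phase. Beside it stands a barrier of 28.0 kcal/mol in electronic energy above the separated molecules at B3LYP/def2-SVP//B3LYP-D3(BJ)/def2-SVP in the gas phase. Next comes a barrier of 24.9 kcal/mol in electronic energy above the separated molecules at B3LYP-D3(BJ)/def2-TZVP//B3LYP-D3(BJ)/def2-SVP in the gas phase. You then read a barrier of 21.7 kcal/mol in electronic energy above the separated molecules at M06-2X/6-311+G(d,p)//B3LYP-D3(BJ)/def2-SVP in the gas phase. Its partner with the other basis set has a barrier of 19.0 kcal/mol in electronic energy above the separated molecules at M06-2X/6-31G(d)//B3LYP-D3(BJ)/def2-SVP in the gas phase. The series closes with a barrier of 20.1 kcal/mol in electronic energy above the separated molecules at ωB97M-V/def2-TZVP//B3LYP-D3(BJ)/def2-SVP in the gas phase.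

Now leave the saddle point and compare the two ends of the reaction, in the same order of levels. What separates them? The geometry's own level has a reaction energy of 11.8 kcal/mol in electronic energy between the separate, relaxed molecules of the two sides at B3LYP-D3(BJ)/def2-SVP in the gas phase. Beside it stands a reaction energy of 22.3 kcal/mol in electronic energy between the separate, relaxed molecules of the two sides at B3LYP/def2-SVP//B3LYP-D3(BJ)/def2-SVP in the gas phase. Next comes a reaction energy of 19.1 kcal/mol in electronic energy between the separate, relaxed molecules of the two sides at B3LYP-D3(BJ)/def2-TZVP//B3LYP-D3(BJ)/def2-SVP in the gas phase. You then read a reaction energy of 6.2 kcal/mol in electronic energy between the separate, relaxed molecules of the two sides at M06-2X/6-311+G(d,p)//B3LYP-D3(BJ)/def2-SVP in the gas phase. Its partner with the other basis set has a reaction energy of 2.1 kcal/mol in electronic energy between the separate, relaxed molecules of the two sides at M06-2X/6-31G(d)//B3LYP-D3(BJ)/def2-SVP in the gas phase. The series closes with a reaction energy of 5.1 kcal/mol in electronic energy between the separate, relaxed molecules of the two sides at ωB97M-V/def2-TZVP//B3LYP-D3(BJ)/def2-SVP in the gas phase.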